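`C[C:3](=[O:7])[N:1](C)[SiH2:2]C(F)F`

Which bonds change in this step, what does the path look like, and how high is its barrier?

On N1 sit a methyl group and the silyl group, and N1 is also bonded to C3. C3 bears a methyl group and is double-bonded to O7. Si2 carries two hydrogens and a difluoromethyl group. The step as drawn is `C[C:3](=[O:7])[N:1](C)[SiH2:2]C(F)F>>C/[C:3]([O:7][SiH2:2]C(F)F)=[N:1]\C`. Si2-O7 forms and Si2-N1 breaks; N1-C3 rises to a double bond and C3-O7 drops to a single bond. As drawn, from left to right, this step is a 1,3-shift of a silyl group from nitrogen to oxygen.

The forecaster reasoned that silicon could accept an extra ligand and pass through a five-coordinate arrangement. It expected O7 to begin bonding to Si2 before the nitrogen let go, with Si2-O7 changing ahead of Si2-N1. The forecaster thought that the cyclic arrangement of N1, C3, O7 and Si2 would push the barrier up, and that the hypervalent silicon would hold it down. The difluoromethyl group on Si2 should make that atom more willing to expand its coordination, which should lower the barrier as well. The forecaster judged that the silicon-oxygen bond gained would roughly compensate the silicon-nitrogen bond lost, so the transition state should lie near the middle of the path. It expected no intermediate, and it pictured a single transition state in one continuous stage.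

Two conventions apply to the path. Barriers are counted from the minimum at the reactant end of the path; unless something else is named they are given in electronic energy, in the gas phase, at B3LYP-D3(BJ)/def2-SVP. In addition, by bond order is meant the Wiberg bond order in the IAO basis.

The atom to watch is Si2, which holds both the bond that forms and the bond that breaks. In the calculation, at 26% of the stretch of the path in which the bonds change the electronic energy at B3LYP-D3(BJ)/def2-SVP in the gas phase is 9.9 kcal/mol above the minimum at the reactant end of the path, with Si2-O7 at 2.15 Å (bond order 0.25), Si2-N1 at 1.86 Å (0.67).

Where does the transition state lie? The transition state comes at 47% of the stretch of the path in which the bonds change. The blind forecast that the transition state would be central holds: judged by how far the bond changes have come, the transition state is central.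

How high is it? The calculation gives a 13.3 kcal/mol barrier in electronic energy above the minimum at the reactant end of the path at B3LYP-D3(BJ)/def2-SVP in the gas phase. Beside it stands an 11.1 kcal/mol barrier in electronic energy above the minimum at the reactant end of the path at ωB97M-V/def2-TZVP//B3LYP-D3(BJ)/def2-SVP in the gas phase. As to the height, the blind forecast of 23.0 kcal/mol for the barrier in electronic energy above the minimum at the reactant end of the path at B3LYP-D3(BJ)/def2-SVP in the gas phase lies 9.7 kcal/mol over the calculated value.

Do Si2-O7 and Si2-N1 change together or one after the other? Si2-O7 is half changed at 42% of the stretch of the path in which the bonds change, and Si2-N1 is half changed at 50% of that stretch. On the matter of sequence, the blind forecast that Si2-O7 would change before Si2-N1 along the path has the numbers leaning its way: they put Si2-O7 ahead, though not by enough on every measure for a firm call.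

How many stages does the path have? The forecast that the path would run in one stage holds: the path runs in one stage.

Back at Si2, at 99% of the stretch of the path in which the bonds change the electronic energy at B3LYP-D3(BJ)/def2-SVP in the gas phase is 8.5 kcal/mol above the minimum at the reactant end of the path, with Si2-O7 at 1.74 Å (bond order 0.70), Si2-N1 at 2.46 Å (0.16). The step as a whole carries a 7.8 kcal/mol reaction energy in electronic energy between the minima at the two ends of the path at B3LYP-D3(BJ)/def2-SVP in the gas phase. At this level the step is more uphill than the forecaster's rough balance of the bonds gained and lost would suggest.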